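At the reactant end of the path stand two molecules, an azide and an alkene, and the reaction as drawn is `C[N:2]=[N+:5]=[N-:4].C/[CH:6]=[CH:1]\OC(F)(F)F>>C[N:2]1[N:5]=[N:4][C@@H:6](C)[C@H:1]1OC(F)(F)F`. As drawn, from left to right, this step is a 1,3-dipolar cycloaddition of an azide to an alkene.

The azide is a chain of three nitrogens: N2 carries the methyl group and is joined to the central N5, and N5 is joined to the terminal N4. N5 bears the formal positive charge and N4 the formal negative charge. In the alkene, C1 and C6 are joined by the double bond; C6 carries a methyl group, and C1 carries the oxygen of the trifluoromethoxy group. Comparing the two sides of the drawing, two bonds form, N2-C1 and N4-C6. In the drawn product these new bonds close a five-membered ring of N2, N5, N4, C6 and C1. N2-N5 drops to a single bond there, and C1-C6 drops to a single bond as well. The methyl group stays on N2, the trifluoromethoxy group stays on C1, and the other methyl group stays on C6.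

Two conventions come in here. The setting, unless another is named: electronic energy, B3LYP-D3(BJ)/def2-SVP, the gas phase, with a barrier measured from the complex of the two partners. Bond orders are Wiberg bond orders in the IAO basis and charges are IAO charges.

The path can now be followed from the reactant end, with the pairs N2 and C1 and N4 and C6 in view. How far apart do these atoms stand on the way up? At 25% of the stretch of the path in which the bonds change, the electronic energy at B3LYP-D3(BJ)/def2-SVP in the gas phase is 18.5 kcal/mol above the complex of the two partners, with N2-C1 at 2.30 Å (bond order 0.17), N4-C6 at 2.28 Å (0.19).

Where along this stretch does the transition state lie? 40% of the stretch of the path in which the bonds change lies before the transition state.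

How high does that saddle point stand above the complex? The climb to it comes out as a 20.8 kcal/mol barrier in electronic energy above the complex of the two partners at B3LYP-D3(BJ)/def2-SVP in the gas phase. Beside it stands a 25.1 kcal/mol barrier in electronic energy above the complex of the two partners at ωB97M-V/def2-TZVP//B3LYP-D3(BJ)/def2-SVP in the gas phase.

At the transition state the reacting atoms N2, N5, N4, C6 and C1 form a ring of five atoms. How far have the two forming bonds come at this point? At the transition state the two forming bonds stand, on average, at 34% of their change in bond order; under 40% counts as early and over 60% as late, so it is early; the per cent of the stretch measures something else, the place on the way. Along the path the bonds change in one stage.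

On the other side of the transition state, the atoms to watch are again N2, C1, N4 and C6. What lengths and bond orders do N2-C1 and N4-C6 reach there? At 74% of the stretch of the path in which the bonds change, the electronic energy at B3LYP-D3(BJ)/def2-SVP in the gas phase is 4.6 kcal/mol above the complex of the two partners, with N2-C1 at 1.82 Å (bond order 0.72), N4-C6 at 1.75 Å (0.80).

The point at 74% of that stretch is not the path's end: its energy stands 31.1 kcal/mol above the minimum at the product end of the path. The calculation finds a -26.5 kcal/mol reaction energy in electronic energy between the minima at the two ends of the path at B3LYP-D3(BJ)/def2-SVP in the gas phase.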